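Start with what is drawn: `C[C:4]([CH:9]=[CH2:8])=[CH2:1].O=[N+]([O-])[C:6]#[C:5]C(F)(F)F>>C[C:4]1=[CH:9][CH2:8][C:5](C(F)(F)F)=[C:6]([N+](=O)[O-])[CH2:1]1`. C1 and C8 are the methylene ends of the diene. C5 carries the trifluoromethyl group and C6 carries the nitro group, so each alkyne carbon that must gain a bond bears a group of its own. Two bonds form, C8-C5 and C1-C6, and a six-membered ring closes. In the drawing, C9-C4 rises to a double bond, C8-C9 and C4-C1 drop to single bonds, and C5-C6 drops to a double bond.

Now the one change. The methyl group on C4 of `[CH2:8]=[CH:9][C:4](=[CH2:1])C` becomes a cyclopropyl group in the diene `[CH2:8]=[CH:9][C:4](=[CH2:1])C1CC1`. C4 itself forms no new bond, but it is joined directly to C1, which does. The alkyne stays the same. What must be known before anyone speaks of an effect? Two barriers, taken on the same footing.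

From the structures alone, the forecaster reasoned that the barrier would depend mainly on how well the diene could pass electron density to so poor an alkyne. It thought a methyl group would donate only weakly. It expected the bent bonds of a cyclopropyl ring to conjugate with the diene much like a small alkene. The forecaster judged that any penalty from the size of the ring should be small. It concluded that the cyclopropyl member should have the lower barrier, and it put a figure on the gap.

The convention comes next: unless the sentence names something else, read every energy as electronic energy at ωB97M-V/def2-TZVP on geometries from B3LYP-D3(BJ)/def2-SVP in the gas phase and every barrier as measured from the separated molecules. The blind forecast that the cyclopropyl member would have the lower barrier holds: the barrier in electronic energy above the separated molecules at ωB97M-V/def2-TZVP//B3LYP-D3(BJ)/def2-SVP in the gas phase for the methyl member, 8.1 kcal/mol, is higher than that for the cyclopropyl member, 7.0 kcal/mol. On the size of the gap, the blind forecast of 1.5 kcal/mol for the gap by which the cyclopropyl member would lie below the other, both barriers taken in electronic energy above the separated molecules at ωB97M-V/def2-TZVP//B3LYP-D3(BJ)/def2-SVP in the gas phase, came out 0.4 kcal/mol too large, which counts as a hit. From one member to the other, the barrier in electronic energy above the separated molecules at ωB97M-V/def2-TZVP//B3LYP-D3(BJ)/def2-SVP in the gas phase of the cyclopropyl member lies 1.1 kcal/mol below that of the methyl member.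

A barrier is a single number. It leaves open what the bonds are doing at the saddle point, and asking that needs a scale: the bond orders are of Wiberg's kind, in the IAO basis, at B3LYP-D3(BJ)/def2-SVP. The changed group stands on C4, and C1 is its neighbour. The bond to ask about is therefore C1-C6, and then C8-C5. Does the bond beside the changed group run out in front of its partner? C1-C6 and C8-C5 are about equally far along at the transition state of the cyclopropyl member. And with the methyl group in place? C8-C5 and C1-C6 are about equally far along at the transition state of the methyl member. How do the two members compare in the progress of these bonds? The two members are about the same in the mean share of their change in bond order that the two forming bonds have made, the share of its change in bond order that C8-C5 has made, the share of its change in bond order that C1-C6 has made and the synchronicity, all at the transition state. Where on the path does the saddle point stand? The transition state is early in both members.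

What of the far end of the step? The reaction energy in electronic energy between the separate, relaxed molecules of the two sides at ωB97M-V/def2-TZVP//B3LYP-D3(BJ)/def2-SVP in the gas phase for the methyl member, -87.3 kcal/mol, and that for the cyclopropyl member, -87.3 kcal/mol, are about the same. One check remains: what do the barriers look like with energies from the method that produced the geometries? The barrier in electronic energy above the separated molecules at B3LYP-D3(BJ)/def2-SVP in the gas phase for the methyl member, 2.8 kcal/mol, is higher than that for the cyclopropyl member, 0.4 kcal/mol.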